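The reaction as drawn is `COC(=O)Oc1cccc([C:4]#[N+:7][S-:9])c1.Cl[C:3]#[CH:6]>>COC(=O)Oc1cccc(-[c:4]2[n:7][s:9][cH:6][c:3]2Cl)c1`. C4 bears an aryl ring whose methyl carbonate group stands meta to it, and C4 is triply bonded to N7, which is joined to S9. N7 carries the formal positive charge and S9 the formal negative charge. On the other partner, C3 bears chlorine, C6 bears hydrogen, and the two are joined by a triple bond. Two bonds form, C4-C3 and S9-C6. The drawn product holds a five-membered ring with nitrogen and sulfur as neighbours.

The step drawn here, read from left to right, is a 1,3-dipolar cycloaddition of a nitrile sulfide to an alkyne.

The forecaster reasoned that the nitrile sulfide should be a high-energy dipole that is consumed quickly. It mistook the carbon end of the dipole for the nucleophilic one and the softer sulfur end for the electrophilic one, whereas in a nitrile sulfide the sulfur is the nucleophilic end and the carbon the electrophilic one. The forecaster thought chlorine should make C3 the electrophilic alkyne carbon and leave C6 somewhat electron-rich. The forecaster expected the meta carbonate to lower the dipole orbitals slightly. It judged that this reactive dipole and this alkyne should add readily. The forecaster reasoned that two pi bonds would be traded for two new sigma bonds. It expected the high-energy dipole to end as an aromatic heterocycle and to release energy on both counts.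

Energies are given in electronic energy at ωB97M-V/def2-TZVP//B3LYP-D3(BJ)/def2-SVP in the gas phase, unless something else is named, and a barrier is counted from the separated molecules. For the saddle point of this step the calculation gives a barrier of 11.7 kcal/mol in electronic energy above the separated molecules at ωB97M-V/def2-TZVP//B3LYP-D3(BJ)/def2-SVP in the gas phase. On the height of that climb, the blind forecast of 12.0 kcal/mol for the barrier in electronic energy above the separated molecules at ωB97M-V/def2-TZVP//B3LYP-D3(BJ)/def2-SVP in the gas phase came out 0.3 kcal/mol too high, which counts as a hit.

Zero-point vibration comes first and yields a barrier of 12.0 kcal/mol in electronic energy with zero-point energy above the separated molecules at ωB97M-V/def2-TZVP//B3LYP-D3(BJ)/def2-SVP in the gas phase. Going from electronic energy to electronic energy with zero-point energy at B3LYP-D3(BJ)/def2-SVP in the gas phase moves the barrier, counted from the separated molecules, by 0.3 kcal/mol, which counts as about the same. Thermal terms then give a barrier of 11.6 kcal/mol in enthalpy above the separated molecules at ωB97M-V/def2-TZVP//B3LYP-D3(BJ)/def2-SVP in the gas phase. Free energy comes next, with a barrier of 23.2 kcal/mol in free energy (harmonic, 1 atm) above the separated molecules at ωB97M-V/def2-TZVP//B3LYP-D3(BJ)/def2-SVP in the gas phase. Going from electronic energy to free energy (harmonic, 1 atm) at B3LYP-D3(BJ)/def2-SVP in the gas phase raises the barrier, counted from the separated molecules, by 11.5 kcal/mol. Treating the low modes after Grimme gives a barrier of 23.8 kcal/mol in free energy (low modes after Grimme, 1 atm) above the separated molecules at ωB97M-V/def2-TZVP//B3LYP-D3(BJ)/def2-SVP in the gas phase.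

A standard state is the reference concentration at which each species enters a free energy, and for dissolved species it is a molar concentration. The harmonic treatment at the molar standard state yields a barrier of 21.3 kcal/mol in free energy (harmonic, 1 M) above the separated molecules at ωB97M-V/def2-TZVP//B3LYP-D3(BJ)/def2-SVP in the gas phase. With the low modes after Grimme, that standard state yields a barrier of 21.9 kcal/mol in free energy (low modes after Grimme, 1 M) above the separated molecules at ωB97M-V/def2-TZVP//B3LYP-D3(BJ)/def2-SVP in the gas phase.

The path closes with a -76.0 kcal/mol reaction energy in electronic energy between the minima at the two ends of the path at B3LYP-D3(BJ)/def2-SVP in the gas phase. Its two ends also show a -84.6 kcal/mol reaction energy in electronic energy between the minima at the two ends of the path at ωB97M-V/def2-TZVP//B3LYP-D3(BJ)/def2-SVP in the gas phase. The separate molecules give a -91.3 kcal/mol reaction energy in electronic energy between the separate, relaxed molecules of the two sides at ωB97M-V/def2-TZVP//B3LYP-D3(BJ)/def2-SVP in the gas phase. The blind forecast of -72.0 kcal/mol for the reaction energy in electronic energy between the separate, relaxed molecules of the two sides at ωB97M-V/def2-TZVP//B3LYP-D3(BJ)/def2-SVP in the gas phase came out 19.3 kcal/mol too high.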